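On the left of `COc1c2c([n:8]cnc2)c(OC)cc1.c1c(ccc(c1)F)[CH2:1][Br:2]>>c1(c2c(cnc[n+:8]2[CH2:1]c2ccc(F)cc2)c(cc1)OC)OC.[Br-:2]`, N8 is a ring nitrogen with no substituent. It is bonded to a ring-fusion carbon and to a ring carbon that carries hydrogen and also bears the second ring nitrogen. The fusion carbon has as a neighbour a carbon bearing a methoxy group, and a second methoxy group stands on the same benzene ring. In the fluorobenzyl bromide, C1 is a methylene carbon bonded to Br2 and to a benzene ring with fluorine para to C1. On the right, N8 carries a formal positive charge and is bonded to C1, and Br2 stands apart as bromide. Two bonds change: N8-C1 forms and C1-Br2 breaks. What happens here is an SN2 attack on an alkyl halide by a pyridine-type nitrogen.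

How high is the barrier of this step, and can one number say it? Which kind of energy is quoted, and from which zero is it counted? The measure is gas-phase electronic energy, from the separated molecules, unless noted. The source of both energies and geometries is a neural network potential named OrbMol v2. The step has a barrier of 27.6 kcal/mol in electronic energy above the isolated molecules. One starting conformer lies behind the barrier.

The next kind of energy on the list of this step is free energy. The treatment of low modes after Grimme places each vibration's entropy between that of a harmonic oscillator and that of a free rotor, the softer vibration standing closer to the rotor, while zero-point energy and enthalpy stay harmonic. With that treatment, the step has a barrier of 42.2 kcal/mol in free energy (Grimme's treatment of low modes, 298 K, 1 atm) above the isolated molecules. The barrier from the separate molecules goes up by 14.6 kcal/mol once free energy takes the place of electronic energy.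

What happens when the zero of the count is moved? The second zero gives a barrier of 35.4 kcal/mol in electronic energy above the complex of both partners. Counting from the two partners' complex instead of the separate molecules puts 7.8 kcal/mol on the electronic barrier. In free energy, that zero gives a barrier of 36.7 kcal/mol in free energy above the partners' complex. The potential mimics ωB97M-V with def2-TZVPD.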